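What does it cost to turn this open chain into a ring?

The step as drawn is `C/[CH:9]=[CH:4]/[N-:7][N+:1]#[C:8]C1OCCO1>>C[C@@H:9]1[CH:4]=[N:7][N:1]=[C:8]1C1OCCO1`. As drawn, from left to right, this step is a 1,5-electrocyclisation of an N-vinyl nitrile imine.

Which bonds have to change? The chain runs C9, C4, N7, N1, C8, with a double bond between C9 and C4, a formal negative charge on N7, a formal positive charge on N1 and a triple bond between N1 and C8. C8 and C9 are its two ends, so a bond between them closes a five-membered ring. One bond forms, C8-C9, and none breaks. C4-C9 drops to a single bond and N7-C4 rises to a double bond. C8-N1 is drawn triple on the left and double on the right, and both formal charges are gone on the right. N7-N1 is drawn single on both sides. A methyl group sits on C9, and C8 carries a separate five-membered ring with two oxygen atoms.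

How close are the two ends at the top of the path? The optimised structure has C8-C9 measuring 2.41 Å at the transition state, on the way to C8-C9 measuring 1.51 Å at the product end of the path.

How far has the new bond come there? In what comes next, by bond order is meant the Wiberg bond order in the IAO basis, by charge the IAO charge, at B3LYP-D3(BJ)/def2-SVP. The calculation finds a bond order of 0.32 for C8-C9 at the transition state, and C8-C9 stands at 25% of its change in bond order. Along the path, the saddle point is early.

What has happened along the chain by then? The two bonds at C4 show a bond order of 1.35 for N7-C4 at the transition state and a bond order of 1.53 for C4-C9. Beyond N7 stand a bond order of 1.35 for N7-N1 and a bond order of 1.99 for C8-N1.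

Does the charge shift on either end of the new bond? For C8, the calculation has -0.09 e on C8 at the reactant end of the path and -0.02 e on C8 at the transition state. For C9, it has -0.18 e on C9 at the reactant end of the path and -0.18 e on C9 at the transition state.

Is there any stop between chain and ring? The path has a single stage.

How high is the climb, and where does it end? The setting, unless another is named: electronic energy, PBE0-D3(BJ)/def2-TZVP//B3LYP-D3(BJ)/def2-SVP, the gas phase, with a barrier measured from the minimum at the reactant end of the path. Closing the ring takes a 15.7 kcal/mol barrier at PBE0-D3(BJ)/def2-TZVP//B3LYP-D3(BJ)/def2-SVP in the gas phase, in electronic energy, above the minimum at the reactant end of the path. The step ends with a -42.3 kcal/mol reaction energy at PBE0-D3(BJ)/def2-TZVP//B3LYP-D3(BJ)/def2-SVP in the gas phase, in electronic energy, between the minima at the two ends of the path.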